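On seeing `[CH:8]#[N+:4][CH2-:3].O=C(C(F)(F)F)[CH:6]=[CH2:5]>>O=C(C(F)(F)F)[C@@H:6]1[CH:8]=[N:4][CH2:3][CH2:5]1`, the forecaster thought of a linear dipole with a carbanion-like end at C3 and a nitrilium carbon at C8.

As drawn, from left to right, this step is a 1,3-dipolar cycloaddition of a nitrile ylide to an alkene. Partner A is `[CH:8]#[N+:4][CH2-:3]`, which bears C3, N4 and C8, and partner B is `[CH2:5]=[CH:6]C(=O)C(F)(F)F`, which bears C5 and C6. C8-C6 and C3-C5 are the bonds that form. The carbonyl group that bears the trifluoromethyl group stands on C6. The product as drawn holds a five-membered ring.

Which end should bond with more urgency? The forecaster took the filled orbital to be concentrated on C3, probably mistakenly, since in this nitrile ylide it is usually held to be largest on C8, and reasoned that it should reach from C3 toward the terminal carbon C5. It expected bond formation to run well ahead at that end. It expected C8-C6 to lag considerably.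

What should the climb cost? The forecaster argued that the electronic gap between partner A and partner B should be small. It reasoned that the free-energy cost should then lie chiefly in bringing two molecules together and freezing their motions.

What should the saddle point look like? The forecaster expected an early transition state, with the alkene still largely intact and the ring still open. It reasoned that two new sigma bonds formed from a high-energy dipole should reinforce that reactant-like character.

How long are the two forming bonds at the saddle point? The optimised structure has a C3-C5 distance of 2.36 Å at the transition state. For the contact at the C5 end, the forecast of 2.20 Å for C3-C5 came out 0.16 Å too short. The other forming bond shows a C8-C6 distance of 2.59 Å. The forecast of 2.80 Å for C8-C6 came out 0.21 Å too long.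

How high is the climb to this structure? Unless the sentence names something else, read every energy as free energy (low modes after Grimme, 1 M) at ωB97M-V/def2-TZVP on geometries from B3LYP-D3(BJ)/def2-SVP in the gas phase and every barrier as measured from the separated molecules. The calculation gives a 9.8 kcal/mol barrier at ωB97M-V/def2-TZVP//B3LYP-D3(BJ)/def2-SVP in the gas phase, in free energy (low modes after Grimme, 1 M), above the separated molecules. The blind forecast of 12.0 kcal/mol for the barrier in free energy (low modes after Grimme, 1 M) above the separated molecules at ωB97M-V/def2-TZVP//B3LYP-D3(BJ)/def2-SVP in the gas phase came out 2.2 kcal/mol too high.

What does each partner pay to get there? The electronic distortion energy of partner A at B3LYP-D3(BJ)/def2-SVP in the gas phase, 9.1 kcal/mol, is larger than that of partner B, 3.4 kcal/mol. And what does the contact return? The computed answer is an electronic interaction energy of -18.4 kcal/mol between the two distorted partners at the transition state at B3LYP-D3(BJ)/def2-SVP in the gas phase.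

Does anything stand between the saddle point and the product? The path has a single stage. On the far side lies a -57.4 kcal/mol reaction energy at ωB97M-V/def2-TZVP//B3LYP-D3(BJ)/def2-SVP in the gas phase, in free energy (low modes after Grimme, 1 M), between the separate, relaxed molecules of the two sides.

There remains the look of the saddle point. By bond order is meant the Wiberg bond order in the IAO basis, by charge the IAO charge, at B3LYP-D3(BJ)/def2-SVP. In the finished ring the distances are a C8-C6 distance of 1.54 Å at the product end of the path and a C3-C5 distance of 1.55 Å. The bond order of C8-C6 at the transition state, 0.14, is smaller than that of C3-C5, 0.28. C8-C6 has made 13% of its change in bond order at the transition state, and C3-C5 has made 26% of its change in bond order. On average the two forming bonds stand at 19% of their change in bond order. Two of the bonds that were there from the start stand at a bond order of 1.62 for C6-C5 and a bond order of 1.44 for N4-C3. The structure carries a synchronicity of 0.66 at the transition state. As for the position of the transition state along the path, the blind forecast that the transition state would be early holds: this is an early transition state.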